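`Fc1cccc([N:6]=[N+:8]=[N-:7])c1.N#CC[CH:4]=[CH2:5]>>N#CC[C@H:4]1[N:7]=[N:8][N:6](c2cccc(F)c2)[CH2:5]1`

`Fc1cccc([N:6]=[N+:8]=[N-:7])c1.O=[N+]([O-])[CH:4]=[CH2:5]>>O=[N+]([O-])[C@H:4]1[N:7]=[N:8][N:6](c2cccc(F)c2)[CH2:5]1`

The pair shown is made of two reactions of a single class: from left to right as drawn, a 1,3-dipolar cycloaddition of an azide to an alkene each time.

The cyanomethyl member and the nitro member share one left-hand partner, an aryl azide in which the chain N6, N8, N7 stands on a benzene ring through N6, with fluorine meta to that attachment. The other molecule on the left-hand side of each is a monosubstituted alkene with the double bond C4-C5: C5 is a terminal methylene carbon, and C4 bears the substituent. The right-hand side of each is a single molecule containing a five-membered ring of C4, N7, N8, N6 and C5. Two bonds are new there: N6-C5 forms and N7-C4 forms. C4-C5 drops to a single bond. No pair of atoms loses its bond altogether. The three nitrogen atoms of the azide carry two double bonds on the left-hand side and one on the right-hand side, and the formal charges on N7 and N8 are gone. The one group that is changed is the substituent on C4. In the cyanomethyl member, C4 bears a methylene carbon that carries a cyano group; in the nitro member, C4 bears the nitrogen atom of a nitro group. On both sides of each reaction, this group sits directly on C4, an atom whose bonds change, and the ring of the right-hand side holds it as a substituent.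

Neither the level nor the medium changes: each number is a reaction energy at B3LYP-D3(BJ)/def2-SVP in the gas phase; which member has the lower, that is the more negative, reaction energy is said only for differences above 1.0 kcal/mol; either member's reaction energy is a difference between the separate, relaxed molecules of the two sides: right-hand side less left-hand side; the four numbers rest on the structures optimised at B3LYP-D3(BJ)/def2-SVP, on which the harmonic frequencies are computed at the same level; the conditions behind a free energy are an ideal gas at 1 atm for each molecule, and 298.15 K; a product that is one molecule has less free motion than the two reactants had, and only the free energy counts that loss of entropy.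

In electronic energy, -29.3 kcal/mol is computed as the reaction energy of the cyanomethyl member, -26.9 kcal/mol as that of the nitro member: the cyanomethyl member is lower in reaction energy by 2.4 kcal/mol.

The cyanomethyl member has a reaction energy of -12.4 kcal/mol in free energy, the nitro member one of -9.9 kcal/mol; the cyanomethyl member's reaction energy is the lower of the two, by 2.5 kcal/mol.

Subtracting the cyanomethyl member's reaction energy from the nitro member's gives the energy of a formal exchange: the nitro member's reaction forwards, the cyanomethyl member's backwards.

Between electronic energy and free energy the shifts in reaction energy are +16.9 kcal/mol for the cyanomethyl member, +17.0 kcal/mol for the nitro member; the difference was +2.4 kcal/mol and becomes +2.5 kcal/mol: a change of 0.1 kcal/mol.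

For this class the count runs over 490 pairs, which draw on 505 reactions: one reaction energy shifts by 17.6 kcal/mol and a pair's difference by 0.4 kcal/mol (median sizes); in eight pairs out of ten the difference changes by 0.7 kcal/mol at most; for the 350 pairs that can be ranked in electronic energy, the ranking in free energy is the same in 320, reversed in 1 and too close to call in 29; this pair was itself counted.

For a pair of the class that was not counted, no correction is applied: the difference in electronic energy is taken over in free energy, and eight times out of ten that misses by 0.7 kcal/mol or less; of the 350 ranked pairs the ranking survives in 320; the 0.4 kcal/mol of a difference compares with 17.6 kcal/mol for a reaction energy on its own: at least double; agreement between the two settings is counted; the accuracy of the harmonic treatment is a separate matter.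

For this pair the rule is off by 0.1 kcal/mol, a miss within the 0.7 kcal/mol that covers eight pairs in ten; the ranking is the same both times: the cyanomethyl member lies lower in electronic energy and in free energy.

How often such an estimate holds was counted on some computed cases of the class; for further cases it may hold less often.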